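`F[C:5]([CH:1]=[CH2:6])=[CH2:8].COC(=O)[C:2](F)=[CH2:3]`

Let us start with the bonds. Two new bonds have to be made: C6-C3 forms and C8-C2 forms. On the diene `F[C:5]([CH:1]=[CH2:6])=[CH2:8]`, C6-C1 drops to a single bond and C5-C8 drops to a single bond, while C1-C5 between them rises to a double bond. On the alkene `COC(=O)[C:2](F)=[CH2:3]`, C3-C2 drops to a single bond. C5 carries a fluorine; C2 carries a fluorine and the methyl ester group. The product `COC(=O)[C@:2]1(F)[CH2:8][C:5](F)=[CH:1][CH2:6][CH2:3]1` is a six-membered carbocycle. At the saddle point the reacting atoms form a ring of six atoms, the diene is s-cis, and the approach is exo.

Now we ask what we mean when we say "the barrier" of this saddle point. How high is it, and in which kind of energy? What does each thermal term do to the number? Before any number goes on the board we fix our convention: the level is ωB97M-V/def2-TZVP//B3LYP-D3(BJ)/def2-SVP in the gas phase and the energies are given in electronic energy, unless something else is named; a barrier is counted from the separated molecules.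

For the bare climb the calculation finds a 20.2 kcal/mol barrier in electronic energy above the separated molecules at ωB97M-V/def2-TZVP//B3LYP-D3(BJ)/def2-SVP in the gas phase. That is our reference line on the board.

Next we let the nuclei vibrate, and going from electronic energy to electronic energy with zero-point energy at B3LYP-D3(BJ)/def2-SVP in the gas phase raises the barrier, counted from the separated molecules, by 1.3 kcal/mol. We write the result beside the reference line as a 21.5 kcal/mol barrier in electronic energy with zero-point energy above the separated molecules at ωB97M-V/def2-TZVP//B3LYP-D3(BJ)/def2-SVP in the gas phase.

The enthalpy of activation is the difference in heat content between the saddle point and the starting molecules, thermal energy and the pressure-volume term included. On the board it stands as a 20.9 kcal/mol barrier in enthalpy above the separated molecules at ωB97M-V/def2-TZVP//B3LYP-D3(BJ)/def2-SVP in the gas phase. Here going from electronic energy to enthalpy at B3LYP-D3(BJ)/def2-SVP in the gas phase moves the barrier, counted from the separated molecules, by 0.7 kcal/mol, which counts as about the same.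

What happens when we move on to the free energy? In the harmonic treatment, going from electronic energy to free energy (harmonic, 1 atm) at B3LYP-D3(BJ)/def2-SVP in the gas phase raises the barrier, counted from the separated molecules, by 14.5 kcal/mol. The computed value is a 34.7 kcal/mol barrier in free energy (harmonic, 1 atm) above the separated molecules at ωB97M-V/def2-TZVP//B3LYP-D3(BJ)/def2-SVP in the gas phase.

Does the standard state matter? With the other standard state we obtain a 32.8 kcal/mol barrier in free energy (harmonic, 1 M) above the separated molecules at ωB97M-V/def2-TZVP//B3LYP-D3(BJ)/def2-SVP in the gas phase.

What remains is the handling of the low modes. With that treatment and the same change of standard state, the entry is a 33.3 kcal/mol barrier in free energy (low modes after Grimme, 1 M) above the separated molecules at ωB97M-V/def2-TZVP//B3LYP-D3(BJ)/def2-SVP in the gas phase. At the standard state we used at the outset for the free energy, our final entry is a 35.2 kcal/mol barrier in free energy (low modes after Grimme, 1 atm) above the separated molecules at ωB97M-V/def2-TZVP//B3LYP-D3(BJ)/def2-SVP in the gas phase.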